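A: Through this step every bond stays in place, both rings keep their atoms, and start and end share one drawing: `[cH:3]1s/c(=N/C(c2ccccc2)=O)[n:6]([CH3:2])[c:8]1-[c:5]1[cH:7]cc(c[c:10]1[CH3:4])C`.

B: The neural network potential OrbMol v2 gave both energies and geometries.

A: Let us read the drawing first. One side is a five-membered ring holding sulfur, N6, C8 and C3, and its carbon between sulfur and N6 carries an imine nitrogen bearing a benzoyl group.

B: That benzoyl arm sits on the ring's far side from C8, and the imine keeps its drawn geometry throughout. The other side is a benzene ring joined through C5, with a further methyl group on the carbon opposite C5.

A: Then C8-C5 is the bond that turns, a single bond joining the two rings.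

B: The step is a biaryl-type turn through the plane.

A: Which groups stand beside that bond?

B: Next to the axis, C3 bears a hydrogen, N6 bears a methyl group, C7 bears a hydrogen and C10 bears a methyl group.

A: The drawing leaves the route open. Which edges pass each other, and how far do the ring planes come together?

B: At the top N6 faces C7 and C3 faces C10. The angle between the two ring planes goes from about 70° at the outset to 13° at the top and to about 65° at the finish. The torsion N6-C8-C5-C10 is 163° at the top.

A: Which contacts tighten along the way?

B: At the top, where N6 meets C7, H2···H7 is down to 1.90 Å. On the edge where C3 faces C10, the closest contact at the top is H3···H4 at 1.96 Å.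

A: Does the frame around the axis give way?

B: At the top C8-C5 comes to 1.49 Å; it is 1.48 Å at the outset and 1.48 Å at the finish. At the top the angle C3-C8-C5 comes to 125°; it is 127° at the outset and 127° at the finish.

A: The potential mimics ωB97M-V in def2-TZVPD.

B: Then let us turn to the energies. What does the passage cost?

A: The measure is gas-phase electronic energy, from the first minimum.

B: The climb costs a 14.6 kcal/mol barrier.

A: The path started from one starting conformer.

B: The step ends 1.3 kcal/mol above its start. The same top stands at 13.3 kcal/mol for the reverse step.

A: One last note on the route. The passage with N6 facing C10 was not computed.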